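The forecaster could see the drawn structures and the bonds that change, and it could see no number from any calculation. The step in view is `COC(=O)[C@H]1[C@H](C(C)=O)[C@@H:8]2[CH:7]=[N:1][C@@:3]1(C)[N:6]=[N:5]2>>COC(=O)[C@H]1[C@H](C(C)=O)[CH:8]=[CH:7][N:1]=[C:3]1C.[N:5]#[N:6]`. The step drawn here, read from left to right, is a retro-Diels-Alder loss of dinitrogen from the bicyclic adduct of an azine and an alkene.

What can be read from the drawing? C3 carries a methyl group and is bonded to N1 and N6. C8 carries a hydrogen and is bonded to C7 and N5. N5 and N6 are joined by a double bond and bridge C3 and C8. The ester-bearing carbon is bonded to C3, and the acetyl-bearing carbon is bonded to C8. C3-N6 and N5-C8 break, so N5 and N6 leave as dinitrogen. N5-N6 rises to a triple bond, and in the ring left behind, C3-N1 rises to a double bond, C8-C7 rises to a double bond and C7-N1 drops to a single bond. The drawing says nothing about how high the pass lies or how stretched the two breaking bonds are at its top.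

What would a reader of these structures make of them? The forecaster reasoned that dinitrogen and a conjugated ring would be a very stable pair of products. It expected the step to be strongly downhill. The forecaster reasoned that such a release of energy would place the transition state early. It expected dinitrogen to be still clearly attached at that point. The forecaster thought that the methyl group would help C3 support developing positive character. It expected C3-N6 to be the longer of the two breaking bonds. The forecaster concluded with one figure for the barrier.

Before any bond can be judged, one definition is needed: by bond order is meant the Wiberg bond order in the IAO basis, by charge the IAO charge, at B3LYP-D3(BJ)/def2-SVP. Is there a genuine transition state to talk about? The optimised structure has a single imaginary frequency of 493i cm-1. Which motion does that mode carry? Of the stretching of the two breaking bonds in the imaginary mode, C3-N6 makes up 46%, and of the stretching of the two breaking bonds in the imaginary mode, N5-C8 makes up 54%. Does the path pause at any intermediate on the way? The path runs in one stage, and along the path N5-C8 and C3-N6 change together.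

How stretched is each bond, then? Take the bond at the methyl-bearing carbon. The path shows C3-N6 measuring 1.52 Å at the reactant end of the path and C3-N6 measuring 1.79 Å at the transition state. The forecast of 2.15 Å for C3-N6 was 0.36 Å too long. The bond at C8 needs the same check. Here the path shows N5-C8 measuring 1.51 Å at the reactant end of the path and N5-C8 measuring 1.82 Å at the transition state. The forecast of 2.02 Å for N5-C8 was 0.20 Å too long.

Lengths alone leave the electrons out of account, so what of the bond orders? The bond order of C3-N6 at the transition state, 0.58, and that of N5-C8, 0.59, are about the same. The two bonds at N1 stand at a bond order of 1.23 for C3-N1 at the transition state and a bond order of 1.61 for C7-N1. The calculation also has a bond order of 1.23 for C8-C7 and a bond order of 2.32 for N6-N5.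

How much of the full change do these values represent? C3-N6 stands at 36% of its change in bond order, and N5-C8 stands at 37% of its change in bond order. On the question of balance, at the transition state, N5-C8 and C3-N6 are about equally far along, with a synchronicity of 0.98 at the transition state. The two breaking bonds have made 36% of their change in bond order on average at the transition state. The blind forecast that the transition state would be early holds: the saddle point is early.

Energies remain, and their terms have to be fixed: what follows is electronic energy at ωB97M-V/def2-TZVP on geometries from B3LYP-D3(BJ)/def2-SVP in the gas phase wherever nothing else is named, with each barrier counted from the reactant at its lowest located minimum. What separates the two sides of the reaction? Between them stands a -36.2 kcal/mol reaction energy in electronic energy between the separate, relaxed molecules of the two sides at ωB97M-V/def2-TZVP//B3LYP-D3(BJ)/def2-SVP in the gas phase.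

Does a continuum medium alter the climb? Going from the gas phase to the SMD (solvation model based on density) continuum model of toluene at B3LYP-D3(BJ)/def2-SVP, in electronic energy, raises the barrier, counted from the reactant at its lowest located minimum, by 1.1 kcal/mol. Going from the gas phase to the SMD (solvation model based on density) continuum model of acetonitrile at B3LYP-D3(BJ)/def2-SVP, in electronic energy, raises the barrier, counted from the reactant at its lowest located minimum, by 2.4 kcal/mol. Going from the gas phase to a conductor-like polarizable continuum model of acetonitrile at B3LYP-D3(BJ)/def2-SVP, in electronic energy, raises the barrier, counted from the reactant at its lowest located minimum, by 1.7 kcal/mol.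

One question is left, the height of the pass itself, and a single functional is a thin basis for that. The barrier in electronic energy above the reactant at its lowest located minimum in the gas phase, always with the saddle point and the minima on both sides as optimised at B3LYP-D3(BJ)/def2-SVP, comes to 7.2 kcal/mol at B3LYP-D3(BJ)/def2-SVP, 6.4 kcal/mol at B3LYP/6-31G(d), 9.9 kcal/mol at M06-2X/6-311+G(d,p), 11.8 kcal/mol at ωB97X-D/def2-SVP and 10.9 kcal/mol at ωB97M-V/def2-TZVP. The blind forecast of 21.0 kcal/mol for the barrier in electronic energy above the reactant at its lowest located minimum at ωB97M-V/def2-TZVP//B3LYP-D3(BJ)/def2-SVP in the gas phase was 10.1 kcal/mol too high.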